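`C[c:3]1[n:5][n:8][n:7](-c2cccc(-c3ccccc3F)c2)[n:4]1`

The bonds to be broken are C3-N5 and N7-N8, and the bonds that end up as triple bonds are C3-N4 and N8-N5, as the reaction shows: `C[c:3]1[n:5][n:8][n:7](-c2cccc(-c3ccccc3F)c2)[n:4]1>>C[C:3]#[N+:4][N-:7]c1cccc(-c2ccccc2F)c1.[N:5]#[N:8]`. As drawn, from left to right, this step is a loss of dinitrogen from a 2,5-disubstituted tetrazole to a nitrile imine. The reactant `C[c:3]1[n:5][n:8][n:7](-c2cccc(-c3ccccc3F)c2)[n:4]1` is built on a five-membered ring of one carbon and four nitrogen atoms. Read round the ring from C3, the atoms are N5, N8, N7 and N4, and N4 closes the ring onto C3. Two ring atoms carry substituents. C3 bears a methyl group, and N7 bears a phenyl ring. That phenyl ring carries a second phenyl ring at the position meta to N7, and this outer ring has a fluorine atom on the carbon next to the biaryl link. N5, N8 and N4 bear no substituent, and the ring as drawn has no formal charge. C3 therefore lies between N5 and N4, and N7 lies between N8 and N4. The pair N5 and N8 stands on one side of the ring, and the two bonds that break are the ones that tie this pair to the rest of it: C3-N5 breaks on one side of the pair, N7-N8 breaks on the other. N5 and N8 leave as one unit, dinitrogen `N#N`, with a triple bond between them and nothing else on either atom. The other three ring atoms remain as an open chain, `C[C:3]#[N+:4][N-:7]c1cccc(-c2ccccc2F)c1`, with N4 in the middle. New in this chain is the triple bond C3-N4: C3 now bears the methyl group and that triple bond, N4 carries a formal positive charge, and N7 carries a formal negative charge along with the biaryl group. Counted from the minimum at the reactant end of the path; in this class one molecule passes through the saddle point; all at B3LYP-D3(BJ)/def2-SVP, geometries and harmonic frequencies too, as an ideal gas at 298.15 K and 1 atm. A Gibbs free energy of activation adds to the electronic barrier the changes in zero-point energy, thermal enthalpy and, times minus the temperature, entropy. A correction of -4.3 kcal/mol leads from 39.4 kcal/mol in electronic energy to 35.1 kcal/mol in free energy. By itself the entropy term is -1.3 kcal/mol: on one molecule's way to the saddle point, translation and nearly all rotation stay as they were. In the 56 reactions counted for this class the median correction is -4.3 kcal/mol, four in five from -4.9 kcal/mol to -3.9 kcal/mol; here it lies inside that range. What to try on a further reaction of the class: take off 4.3 kcal/mol, allow a margin of 0.6 kcal/mol; at least four cases in five stayed inside that. For this reaction the median correction gives 35.1 kcal/mol, the computed barrier 35.1 kcal/mol: a gap of 0.0 kcal/mol, inside the margin.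

How often such an estimate holds was counted on some computed cases of the class; for further cases it may hold less often.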